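Which bonds have to be made and broken in `CO[C:9]1=[CH:1][C@H:6](Oc2ccccc2)[C:5]1=O>>CO[C:9](/[CH:1]=[CH:6]/Oc1ccccc1)=[C:5]=O`? C5-C6 breaks, so the four-membered ring of C5, C6, C1 and C9 opens. C1-C6 rises to a double bond. C5-C9 rises to a double bond, and C5 then carries double bonds to both C9 and its oxygen. C9-C1 drops to a single bond. The methoxy group stays on C9 and the phenoxy group stays on C6. The step drawn here, read from left to right, is an electrocyclic ring opening of a cyclobutenone to a vinylketene.

What has to be known before a barrier can be trusted as a number? To begin with, the level behind it. The saddle point and the minima on both sides were optimised at B3LYP-D3(BJ)/def2-SVP, and every other level here is a single point on those geometries. How high is the barrier at the geometry's own level? What do the single-point levels give for it? And how far does each of them lie from the geometry's own number?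

What follows is electronic energy at B3LYP-D3(BJ)/def2-SVP in the gas phase wherever nothing else is named, with each barrier counted from the reactant at its lowest located minimum. The geometry's own level comes first, and the calculation finds a barrier of 26.9 kcal/mol in electronic energy above the reactant at its lowest located minimum at B3LYP-D3(BJ)/def2-SVP in the gas phase. Now the single points, taken one basis set after the other. With the first of them the step shows a barrier of 31.7 kcal/mol in electronic energy above the reactant at its lowest located minimum at ωB97X-D/6-311+G(d,p)//B3LYP-D3(BJ)/def2-SVP in the gas phase. The second single point yields a barrier of 31.5 kcal/mol in electronic energy above the reactant at its lowest located minimum at ωB97X-D/def2-TZVP//B3LYP-D3(BJ)/def2-SVP in the gas phase.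

A barrier leaves open how the two sides lie against each other, and the same levels have to be asked about that. What does the open chain cost against the ring? The geometry's own level returns a 10.3 kcal/mol reaction energy in electronic energy between the separate, relaxed molecules of the two sides at B3LYP-D3(BJ)/def2-SVP in the gas phase. Next stands a 14.3 kcal/mol reaction energy in electronic energy between the separate, relaxed molecules of the two sides at ωB97X-D/6-311+G(d,p)//B3LYP-D3(BJ)/def2-SVP in the gas phase. The remaining level returns a 13.3 kcal/mol reaction energy in electronic energy between the separate, relaxed molecules of the two sides at ωB97X-D/def2-TZVP//B3LYP-D3(BJ)/def2-SVP in the gas phase.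

Only now can the last question be put: what separates each single-point barrier from the one at the geometry's own level? Taking the levels in the same order, in electronic energy in the gas phase, the change from B3LYP-D3(BJ)/def2-SVP to ωB97X-D/6-311+G(d,p)//B3LYP-D3(BJ)/def2-SVP raises the barrier, counted from the reactant at its lowest located minimum, by 4.7 kcal/mol. For the remaining level, in electronic energy in the gas phase, the change from B3LYP-D3(BJ)/def2-SVP to ωB97X-D/def2-TZVP//B3LYP-D3(BJ)/def2-SVP raises the barrier, counted from the reactant at its lowest located minimum, by 4.5 kcal/mol.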